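The chloro member: `CC(=O)[N-:4]/[N+:1](C)=[N:2]/C(F)(F)F.Cl[C:5]#[CH:8]>>CC(=O)[N:4]1[N:1](C)[N:2](C(F)(F)F)[CH:8]=[C:5]1Cl`

The difluoromethyl member: `CC(=O)[N-:4]/[N+:1](C)=[N:2]/C(F)(F)F.FC(F)[C:5]#[CH:8]>>CC(=O)[N:4]1[N:1](C)[N:2](C(F)(F)F)[CH:8]=[C:5]1C(F)F`

The two reactions drawn here belong to one class: read from left to right, each is a 1,3-dipolar cycloaddition of an azimine to an alkyne.

Same in the chloro member and the difluoromethyl member: the azimine, a chain of three nitrogens. N4 carries the acetyl group and the formal negative charge. N1, in the middle, carries a methyl group and the formal positive charge. N2, at the other end, carries the trifluoromethyl group and is double-bonded to N1. Also the same: the alkyne's terminal carbon C8, which bears a hydrogen and is triply bonded to C5.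

Bond changes, for both members: N2-C8 forms and N4-C5 forms, so the two end nitrogens of the azimine attach to the two alkyne carbons and a ring closes. N2-N1 drops to a single bond, C8-C5 goes from triple to double, and no bond breaks.

The one group changed is the one on C5: a chlorine atom in the chloro member, a difluoromethyl group attached through its carbon in the difluoromethyl member. In both it sits directly on an atom that gains a bond, the new N4-C5 bond.

The products are neutral five-membered rings made of N4, N1, N2, C8 and C5, with three nitrogens in a row and a C8-C5 double bond. The acetyl, methyl and trifluoromethyl groups stay on N4, N1 and N2, C8 keeps its hydrogen, and C5 keeps the chlorine atom or the difluoromethyl group.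

Each structure is the one optimised in the gas phase, with the solvent model added by a single-point calculation; electronic energy and the level B3LYP-D3(BJ)/def2-SVP apply to every barrier here; no lower barrier is named where the two lie within 1.0 kcal/mol; both members' barriers are counted from the separated molecules.

In the gas phase the calculation gives 9.9 kcal/mol for the chloro member and 3.6 kcal/mol for the difluoromethyl member, a gap of 6.3 kcal/mol with the difluoromethyl member as the lower.

The barriers in a conductor-like polarizable continuum model of acetonitrile are 12.3 kcal/mol for the chloro member and 7.4 kcal/mol for the difluoromethyl member: the difluoromethyl member has the lower barrier, by 4.9 kcal/mol.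

From the gas phase to the conductor-like model of acetonitrile the chloro member's barrier moves by +2.4 kcal/mol and the difluoromethyl member's by +3.8 kcal/mol; the gap between the two, counted as the difluoromethyl member's barrier less the chloro member's, changes from -6.3 kcal/mol to -4.9 kcal/mol, by 1.4 kcal/mol.

Across 354 counted pairs of 297 reactions in this class, 3.7 kcal/mol is the median size of a barrier's move and 1.1 kcal/mol that of a gap's; eight of ten gaps move by 2.1 kcal/mol or less; of the 213 pairs with a called gap in the gas phase the order is the same in the conductor-like model of acetonitrile for 173, the other way round for 2 and too close to call for 38; the class's count takes in this pair too.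

When a further pair of the class is taken up, the estimate of the gap in the conductor-like model of acetonitrile is the gap in the gas phase, to within 2.1 kcal/mol in eight cases of ten; a barrier by itself moves by 3.7 kcal/mol in the median, at least twice as far as a gap (1.1 kcal/mol); none of these numbers says how accurate the continuum model is.

The gap of this pair moves by 1.4 kcal/mol, which lies within the 2.1 kcal/mol that covers eight cases of ten; the order of the two holds, with the difluoromethyl member the lower in the gas phase as in the conductor-like model of acetonitrile.

How often such an estimate holds was counted on some computed cases of the class; for further cases it may hold less often.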